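`COC(=O)[C:8]1=[CH:3][C@@H:1]2C[C@](C)(Cl)[C@H:9]1[O:6][C:2]2=O`

Look at the drawing before anything else. C8 carries the methyl ester group and a double bond to C3. C9, the neighbour of C8, carries the lactone oxygen O6, and its other ring neighbour is the carbon with the methyl group and the chlorine. C3 is bonded to C1, which holds the carbonyl carbon C2, and a ring methylene links C1 to the carbon bearing the chlorine. You are looking at a six-membered carbon ring spanned by a lactone bridge.

Here is the step as drawn: `COC(=O)[C:8]1=[CH:3][C@@H:1]2C[C@](C)(Cl)[C@H:9]1[O:6][C:2]2=O>>COC(=O)[C:8]1=[CH:9][C@@](C)(Cl)C[CH:1]=[CH:3]1.O=[C:2]=[O:6]`. As drawn, from left to right, this step is a retro-Diels-Alder loss of carbon dioxide from the bicyclic adduct of a 2-pyrone and an alkene.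

What has to change? C1-C2 and C9-O6 break. C1-C3 and C8-C9 each rise to a double bond, C3-C8 drops to a single bond, and O6-C2 rises to a double bond in the carbon dioxide.

What should you expect from the structures alone? The forecaster reasoned that nothing had to be transferred, so it expected a single step through one transition state with no intermediate. The forecaster thought that C9-O6 was the weaker and more polar bond, and it expected that bond to lead with C1-C2 following. C1-C2 was thought to be the sturdier of the two. The forecaster reasoned that the ester group conjugated with the forming diene should lower the barrier somewhat. The transition state should sit roughly midway with both breaking bonds stretched.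

Now walk along the path. Unless something else is named, an energy here is an electronic energy at B3LYP-D3(BJ)/def2-SVP in the gas phase, and a barrier is counted from the minimum at the reactant end of the path. The bond orders are of Wiberg's kind, in the IAO basis and the charges are IAO charges.

Watch C9-O6 and C1-C2 on the climb: 27% into the stretch of the path in which the bonds change, the electronic energy at B3LYP-D3(BJ)/def2-SVP in the gas phase stands at 25.0 kcal/mol above the minimum at the reactant end of the path; C1-C2 is 1.59 Å long (bond order 0.84), C9-O6 is 1.92 Å long (0.60).

Where does the transition state lie? The transition state lies at 51% of the stretch of the path in which the bonds change.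

How high is that point? The calculation finds a 39.2 kcal/mol barrier in electronic energy above the minimum at the reactant end of the path at ωB97M-V/def2-TZVP//B3LYP-D3(BJ)/def2-SVP in the gas phase. Next to it stands a 32.2 kcal/mol barrier in electronic energy above the minimum at the reactant end of the path at B3LYP-D3(BJ)/def2-SVP in the gas phase. The blind forecast of 32.0 kcal/mol for the barrier in electronic energy above the minimum at the reactant end of the path at B3LYP-D3(BJ)/def2-SVP in the gas phase was 0.2 kcal/mol too low, which counts as a hit.

The blind forecast that the transition state would be central holds: the two breaking bonds have made 54% of their change in bond order at the transition state, on average: by that measure (under 40% early, over 60% late) it is central; where it lies on the way, in per cent of the stretch, is another measure.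

Do C9-O6 and C1-C2 change in one sweep or one after the other? The blind forecast that C9-O6 would change before C1-C2 along the path holds: along the path C1-C2 lags behind C9-O6. In the calculation, C9-O6 reaches half of its change at 38% of the stretch of the path in which the bonds change, while C1-C2 reaches half of its change at 58% of that stretch.

On the profile as a whole, the blind forecast that the path would run in one stage holds: the path runs in one stage.

Beyond the transition state, return to C9-O6 and C1-C2: 76% into the stretch of the path in which the bonds change, the electronic energy at B3LYP-D3(BJ)/def2-SVP in the gas phase stands at 23.8 kcal/mol above the minimum at the reactant end of the path; C1-C2 is 2.12 Å long (bond order 0.23), C9-O6 is 2.33 Å long (0.07).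

At 76% of that stretch the path is not yet at its end: the energy there lies 33.5 kcal/mol above the minimum at the product end of the path. The calculation gives a reaction energy in electronic energy between the minima at the two ends of the path at B3LYP-D3(BJ)/def2-SVP in the gas phase that comes to -9.7 kcal/mol.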